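The bonds to be made and broken can be read from the drawn step `CCO[C@@H:8]([CH:9]=[CH2:6])[O:2][C:3](C(F)(F)F)=[NH:4]>>CCO/[CH:8]=[CH:9]/[CH2:6][NH:4][C:3](C(F)(F)F)=[O:2]`: N4-C6 forms and O2-C8 breaks. In the reactant, O2 links C3 to C8, N4 is double-bonded to C3, and C9 joins C8 to the terminal methylene carbon C6. C3 carries the trifluoromethyl group and C8 the ethoxy group. Around the same atoms, C3-O2 rises to a double bond and N4-C3 drops to a single bond. At the other end, C8-C9 rises to a double bond and C9-C6 drops to a single bond. The stereocentre drawn at C8 is gone in the product, whose new double bond is drawn trans. The step drawn here, read from left to right, is a [3,3]-sigmatropic rearrangement of an allylic imidate to an amide (the Overman type). In the calculation the reacting atoms form a ring of six atoms at the saddle point, lying roughly as in the chair form of cyclohexane.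

How high does that saddle point lie above the reactant? How much of the height depends on the level of theory, and how much on the medium? And where does the path end relative to its start?

A number needs its terms: unless something else is named, an energy here is an electronic energy at ωB97M-V/def2-TZVP on geometries from B3LYP-D3(BJ)/def2-SVP in the gas phase and a barrier is counted from the reactant at its lowest located minimum. The step shows a 27.7 kcal/mol barrier in electronic energy above the reactant at its lowest located minimum at ωB97M-V/def2-TZVP//B3LYP-D3(BJ)/def2-SVP in the gas phase.

That figure belongs to one level. What do other levels make of the same saddle point? On the geometries optimised at B3LYP-D3(BJ)/def2-SVP, the saddle point's and those of the minima on both sides, the barrier in electronic energy above the reactant at its lowest located minimum in the gas phase comes to 22.6 kcal/mol at B3LYP-D3(BJ)/def2-SVP, 20.4 kcal/mol at B3LYP-D3(BJ)/def2-TZVP, 26.7 kcal/mol at PBE0-D3(BJ)/def2-SVP, 24.7 kcal/mol at PBE0-D3(BJ)/def2-TZVP and 27.7 kcal/mol at ωB97M-V/def2-TZVP. Each of these can be read against the level of the geometries. The first comparison is a change of basis set alone: set against B3LYP-D3(BJ)/def2-SVP, B3LYP-D3(BJ)/def2-TZVP//B3LYP-D3(BJ)/def2-SVP lowers the barrier, counted from the reactant at its lowest located minimum, by 2.2 kcal/mol; both barriers are in electronic energy in the gas phase. With the functional changed and the basis set kept, set against B3LYP-D3(BJ)/def2-SVP, PBE0-D3(BJ)/def2-SVP//B3LYP-D3(BJ)/def2-SVP raises the barrier, counted from the reactant at its lowest located minimum, by 4.1 kcal/mol; both barriers are in electronic energy in the gas phase. With both changed, set against B3LYP-D3(BJ)/def2-SVP, PBE0-D3(BJ)/def2-TZVP//B3LYP-D3(BJ)/def2-SVP raises the barrier, counted from the reactant at its lowest located minimum, by 2.1 kcal/mol; both barriers are in electronic energy in the gas phase.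

Last comes the medium, treated as a continuum around the molecule. How does the barrier respond to it? Two models of one medium come first: the barrier, counted from the reactant at its lowest located minimum, falls by 4.4 kcal/mol on the way from the gas phase into a conductor-like polarizable continuum model of acetonitrile, at B3LYP-D3(BJ)/def2-SVP, in electronic energy; the barrier, counted from the reactant at its lowest located minimum, falls by 4.9 kcal/mol on the way from the gas phase into the SMD (solvation model based on density) continuum model of acetonitrile, at B3LYP-D3(BJ)/def2-SVP, in electronic energy. The second medium receives the same two treatments: the barrier, counted from the reactant at its lowest located minimum, falls by 2.4 kcal/mol on the way from the gas phase into a conductor-like polarizable continuum model of toluene, at B3LYP-D3(BJ)/def2-SVP, in electronic energy; the barrier, counted from the reactant at its lowest located minimum, falls by 2.3 kcal/mol on the way from the gas phase into the SMD (solvation model based on density) continuum model of toluene, at B3LYP-D3(BJ)/def2-SVP, in electronic energy.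

Where does the path end? The calculation gives a reaction energy of -16.6 kcal/mol in electronic energy between the minima at the two ends of the path at B3LYP-D3(BJ)/def2-SVP in the gas phase. The step has a reaction energy of -13.7 kcal/mol in electronic energy between the minima at the two ends of the path at ωB97M-V/def2-TZVP//B3LYP-D3(BJ)/def2-SVP in the gas phase.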